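Start with the groups you can read off the drawing, on and next to the reacting atoms: `COC[C:1]1=[C:2](C)[O:9][C:5](=[O:7])[C:6]1=[O:3]>>COC[C:1]([C:2](C)=[O:9])=[C:6]=[O:3].[C-:5]#[O+:7]`. The step drawn here, read from left to right, is a loss of carbon monoxide from a furan-2,3-dione to an alpha-oxoketene. What does the reactant carry? It is a five-membered ring of C1, C2, O9, C5 and C6. C5 is a carbonyl carbon with O7 as its oxygen, and it is bonded to the ring oxygen O9 and to C6. C6, also a carbonyl carbon, bears O3. C2 carries a methyl group, C1 carries a methoxymethyl group, and a double bond joins these two ring carbons. Which bonds break? Two of them: O9-C5 and C5-C6. That takes C5 and O7 out of the ring as carbon monoxide, the second product, in which a triple bond joins the two atoms. What remains is the open-chain alpha-oxoketene. In it, O9-C2 rises to a double bond, and C2 is then a ketone carbon. C1-C2 drops to a single bond. C6-C1 rises to a double bond, and C6 is the middle carbon of the ketene, bonded to C1 and O3. The geometries are those optimised in the gas phase, and a solvent model enters by single-point energies on them; the barriers told here are electronic energies, all at B3LYP-D3(BJ)/def2-SVP; barriers are heights above the reactant at its lowest located minimum. For this step the calculation gives a barrier of 29.4 kcal/mol in the gas phase and of 32.5 kcal/mol in a conductor-like polarizable continuum model of acetonitrile; that makes a shift of +3.1 kcal/mol. Looking at all 368 counted steps of this class, the shifts centre on a median of +3.1 kcal/mol, with eight of ten inside +1.8 kcal/mol to +3.7 kcal/mol; this step, itself counted, lies within that span. Turning to a further step of this class, the barrier in the gas phase plus 3.1 kcal/mol serves as the estimate of the one in the conductor-like model of acetonitrile; that estimate has a margin of 1.3 kcal/mol (so far does the span reach from its median); that margin is on the change of medium alone. For the step at hand, 29.4 kcal/mol plus 3.1 kcal/mol gives 32.5 kcal/mol, the very value computed in the conductor-like model of acetonitrile, to the tenth; without the 3.1 kcal/mol of the rule the gap is 3.1 kcal/mol.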